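Here is the step, `C/[CH:2]=[C:1](\N)[CH:9]=[C:4]=O>>C[CH:2]1[C:4](=O)[CH:9]=[C:1]1N`, and the bonds to watch are C2-C4, C1-C2, C1-C9 and C9-C4. In this step a carbon-carbon bond forms, a carbon-carbon single bond becomes a double bond and two carbon-carbon double bonds become single bonds; the steps of its class, steps that start from one molecule, taken from a public data set and computed anew, all share this pattern of bonds between the same elements. For the class it counts which bonds change and which of them share an atom, nothing else in the molecule; no member has more than 10 non-hydrogen atoms.

What are you looking at on the left? The reactant is a ketene: C4 carries one double bond to C9 and one to the oxygen. Follow the chain from there. C9 bears one hydrogen and a single bond to C1, C1 bears the amino group and a double bond to C2, and C2 bears a methyl group and one hydrogen.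

Where does the new bond go? C2-C4 forms, and that joins the two ends of the carbon chain. Along the chain, C1-C2 drops to a single bond, C1-C9 rises to a double bond, and C9-C4 drops to a single bond. What shape do the reacting atoms take at the saddle point? They form a ring of four atoms.

And what do you hold in the product? A cyclobutenone: the four-membered carbon ring is new, C4 is now a ketone carbon, C2 a saturated ring carbon with its methyl group, and C1 and C9 the two carbons of the ring's double bond, with the amino group on C1.

On geometries from B3LYP-D3(BJ)/def2-SVP throughout: electronic energies in the gas phase, with barriers from the minimum at the reactant end of the path. This step's barrier reads 19.4 kcal/mol at M06-2X/def2-TZVP and 18.3 kcal/mol at ωB97M-V/def2-TZVP, a move by -1.1 kcal/mol. Over 388 steps of the class, computed alike, that change has a median of -1.5 kcal/mol; its middle eight tenths run from -1.9 kcal/mol to -1.1 kcal/mol: this step lies at the upper edge of that span. Take the barrier at M06-2X/def2-TZVP of a next step computed alike and add the median of its class; the barrier at ωB97M-V/def2-TZVP should lie within 0.4 kcal/mol of that: eight of ten or more of the counted steps lay inside. If nothing is added, this step's barrier at M06-2X/def2-TZVP is 1.1 kcal/mol off the one at ωB97M-V/def2-TZVP; adding the median gives 17.9 kcal/mol and leaves 0.4 kcal/mol: within the allowance. This step is one of the 388 steps counted.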